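Let us begin with what stands on the board, before we ask anything of it. On the left we have `C/[CH:1]=[N+:6](/C)[O-:9]`. C1 carries a methyl group and one hydrogen, N6 carries a second methyl group, and O9 is the end with the formal negative charge. On the right we have `C[C:2]#[C:5]C1CCC1`. C2 carries a methyl group and C5 carries a four-membered ring, the cyclobutyl group, with a triple bond between those two carbons. Each alkyne carbon bears one alkyl group and neither bears a hydrogen.

Two orientations are open to us. Path 1 is drawn as `C/[CH:1]=[N+:6](/C)[O-:9].C[C:2]#[C:5]C1CCC1>>C[C@H:1]1[N:6](C)[O:9][C:5](C2CCC2)=[C:2]1C`. Here C1-C2 forms and O9-C5 forms, and the cyclobutyl group ends up on the carbon bonded to oxygen. Path 2 is drawn as `C/[CH:1]=[N+:6](/C)[O-:9].C[C:2]#[C:5]C1CCC1>>C[C@H:1]1[N:6](C)[O:9][C:2](C)=[C:5]1C1CCC1`. Here C1-C5 forms and O9-C2 forms, and the cyclobutyl group ends up on the carbon bonded to C1. On either path C1-N6 drops to a single bond. Both products have a ring of five atoms, and what was the triple bond is drawn as a double bond inside that ring. The two products are `CC1=C(C2CCC2)ON(C)[C@@H]1C` and `CC1=C(C2CCC2)[C@@H](C)N(C)O1`, and they differ only in where the methyl and cyclobutyl groups stand on the double bond.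

From these structures one would expect a faint electronic difference between the two ends of the triple bond. The forecaster reasoned that the size of the groups would have to settle the matter. It thought that a cyclobutyl group would count as considerably larger than a methyl group. The forecaster reasoned that the carbon-carbon bond would be the more developed of the two at the transition state, and that the group arriving at C1 would meet the methyl groups on C1 and N6. The forecaster argued that path 1 would keep the cyclobutyl group away from that end, while path 2 would push it against those methyl groups. It judged that C5 would be slightly the more nucleophilic end, and that this pull toward path 2 would be weak. The forecaster expected that path 1 would have the lower barrier.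

Before any energy goes on the board, the level is ωB97M-V/def2-TZVP//B3LYP-D3(BJ)/def2-SVP in the gas phase, the energies are given in electronic energy and a barrier is counted from the separated molecules, unless something else is named. The blind forecast that path 1 would have the lower barrier does not hold: the barrier in electronic energy above the separated molecules at ωB97M-V/def2-TZVP//B3LYP-D3(BJ)/def2-SVP in the gas phase on path 1, 16.2 kcal/mol, and that on path 2, 15.6 kcal/mol, are about the same.

Now we walk each path to its saddle point. At each transition state the reacting atoms form a ring of five atoms. The optimised structure on path 1 has 2.17 Å for C1-C2 and 2.17 Å for O9-C5 at the transition state of path 1. On path 2 the calculation has 2.18 Å for C1-C5 and 2.14 Å for O9-C2 at the transition state of path 2.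

Next we want a measure of how the bonds are changing, and by bond order is meant the Wiberg bond order in the IAO basis, at B3LYP-D3(BJ)/def2-SVP. On path 1, C1-C2 stands at 35% of its change in bond order at the transition state of path 1, and O9-C5 stands at 28% of its change in bond order. On path 2, C1-C5 stands at 34% of its change in bond order at the transition state of path 2, and O9-C2 stands at 29% of its change in bond order. Stepping back from the individual bonds, the transition state is early in both paths.

With these geometries in hand, we return to the energies and set the two paths side by side. In the calculation, the barrier in electronic energy above the separated molecules at ωB97M-V/def2-TZVP//B3LYP-D3(BJ)/def2-SVP in the gas phase of path 2 and that of path 1 lie 0.6 kcal/mol apart, which counts as about the same. Path 2 and path 1 lie too close to name a winner.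

One more pair of barriers belongs on the board: the barrier in electronic energy above the separated molecules at B3LYP-D3(BJ)/def2-SVP in the gas phase on path 1, 10.9 kcal/mol, and that on path 2, 10.8 kcal/mol, are about the same. We finish with the two products, where the reaction energy in electronic energy between the separate, relaxed molecules of the two sides at ωB97M-V/def2-TZVP//B3LYP-D3(BJ)/def2-SVP in the gas phase on path 1, -48.0 kcal/mol, and that on path 2, -47.3 kcal/mol, are about the same.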